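The bonds that have to be made in `[CH:3]#[N+:1][CH2-:4].C/[CH:7]=[CH:6]/C=O>>C[C@@H:7]1[CH2:4][N:1]=[CH:3][C@H:6]1C=O` are C3-C6 and C4-C7, and no bond is drawn as broken. As drawn, from left to right, this step is a 1,3-dipolar cycloaddition of a nitrile ylide to an alkene. The nitrile ylide `[CH:3]#[N+:1][CH2-:4]` is a three-atom chain: C3 carries one hydrogen and is triply bonded to N1, which bears the formal positive charge, and N1 is singly bonded to C4, a methylene end with the formal negative charge. The alkene `C/[CH:7]=[CH:6]/C=O` has its double bond between C6 and C7: C6 carries one hydrogen and a formyl group, and C7 carries one hydrogen and a methyl group. C6-C7 drops to a single bond. New in `C[C@@H:7]1[CH2:4][N:1]=[CH:3][C@H:6]1C=O` is a five-membered ring of one nitrogen and four carbons, closed by the two new bonds, with a double bond from N1 to C3 in place of the triple bond of the ylide. Gas phase, electronic energies, barriers from the separated molecules; the geometries come from B3LYP-D3(BJ)/def2-SVP. This step's barrier reads 3.0 kcal/mol at B3LYP-D3(BJ)/def2-SVP and 4.5 kcal/mol at B3LYP-D3(BJ)/def2-TZVP, a move by +1.5 kcal/mol. Over 105 steps of the class, computed alike, that change has a median of +1.8 kcal/mol; its middle eight tenths run from +1.4 kcal/mol to +2.2 kcal/mol: this step lies inside that span. The rule to carry over to a next step of this class computed alike: barrier at B3LYP-D3(BJ)/def2-SVP plus the class's median gives the barrier at B3LYP-D3(BJ)/def2-TZVP, within 0.4 kcal/mol for eight of ten or more of the steps counted. Taken as it is, this step's barrier at B3LYP-D3(BJ)/def2-SVP misses the one at B3LYP-D3(BJ)/def2-TZVP by 1.5 kcal/mol; with the median added the sum reads 4.8 kcal/mol and misses by 0.3 kcal/mol: within the allowance. This step is one of the 105 steps counted.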